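Which bonds have to be made and broken in `C[C:5](Br)=[CH2:8].C1CCC([C:1](=[O:2])[O:9][OH:7])C1>>C[C@@:5]1(Br)[CH2:8][O:7]1.C1CCC([C:1]([OH:2])=[O:9])C1`? Reading the labels across the arrow, C8-O7 and C5-O7 form, so O7 ends up joined to both alkene carbons and a ring closes. C8-C5 drops to a single bond. O7-O9 breaks and O7-H7 breaks, while H7-O2 forms. In the acid that remains, O9-C1 rises to a double bond and C1-O2 drops to a single bond. The product `C[C@@]1(Br)CO1` holds a three-membered ring. The five-membered carbon ring of `O=C(OO)C1CCCC1` passes unchanged into `O=C(O)C1CCCC1`.

As drawn, from left to right, this step is an epoxidation of an alkene by a peracid (the Prilezhaev reaction).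

How high is the saddle point of this step? And when someone quotes "the barrier", which number is meant? A number needs a convention. Energies are given in electronic energy at ωB97M-V/def2-TZVP//B3LYP-D3(BJ)/def2-SVP in the gas phase, unless something else is named, and a barrier is counted from the separated molecules. On that footing, the calculation finds a 27.5 kcal/mol barrier in electronic energy above the separated molecules at ωB97M-V/def2-TZVP//B3LYP-D3(BJ)/def2-SVP in the gas phase.

Does that number stay put when the kind of energy changes? With zero-point energy included, the step has a 27.1 kcal/mol barrier in electronic energy with zero-point energy above the separated molecules at ωB97M-V/def2-TZVP//B3LYP-D3(BJ)/def2-SVP in the gas phase. The enthalpy of activation is the difference in enthalpy between the saddle point and the separated molecules. Counted in enthalpy, the step shows a 27.2 kcal/mol barrier in enthalpy above the separated molecules at ωB97M-V/def2-TZVP//B3LYP-D3(BJ)/def2-SVP in the gas phase.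

What happens in free energy? The harmonic treatment gives a 38.4 kcal/mol barrier in free energy (harmonic, 1 atm) above the separated molecules at ωB97M-V/def2-TZVP//B3LYP-D3(BJ)/def2-SVP in the gas phase. Does the handling of the low modes matter? A separate treatment of those modes yields a 39.9 kcal/mol barrier in free energy (low modes after Grimme, 1 atm) above the separated molecules at ωB97M-V/def2-TZVP//B3LYP-D3(BJ)/def2-SVP in the gas phase.

Which standard state is meant is a further choice. Harmonic modes with the other standard state give a 36.5 kcal/mol barrier in free energy (harmonic, 1 M) above the separated molecules at ωB97M-V/def2-TZVP//B3LYP-D3(BJ)/def2-SVP in the gas phase. The low-mode treatment with that same state gives a 38.0 kcal/mol barrier in free energy (low modes after Grimme, 1 M) above the separated molecules at ωB97M-V/def2-TZVP//B3LYP-D3(BJ)/def2-SVP in the gas phase.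

The same moves can also be followed as shifts, at the level of the geometries. Going from electronic energy to enthalpy at B3LYP-D3(BJ)/def2-SVP in the gas phase moves the barrier, counted from the separated molecules, by 0.3 kcal/mol, which counts as about the same. Going from electronic energy to free energy (harmonic, 1 M) at B3LYP-D3(BJ)/def2-SVP in the gas phase raises the barrier, counted from the separated molecules, by 9.0 kcal/mol.

What do other levels give on the same geometries? The barrier in electronic energy above the separated molecules in the gas phase, always with the saddle point and the minima on both sides as optimised at B3LYP-D3(BJ)/def2-SVP, comes to 15.0 kcal/mol at B3LYP-D3(BJ)/def2-SVP, 16.5 kcal/mol at B3LYP-D3(BJ)/def2-TZVP, 19.8 kcal/mol at PBE0-D3(BJ)/def2-TZVP and 27.5 kcal/mol at ωB97M-V/def2-TZVP. Taking the geometry's own level as reference, going from B3LYP-D3(BJ)/def2-SVP to B3LYP-D3(BJ)/def2-TZVP//B3LYP-D3(BJ)/def2-SVP, in electronic energy in the gas phase, raises the barrier, counted from the separated molecules, by 1.5 kcal/mol. Against that same reference, going from B3LYP-D3(BJ)/def2-SVP to PBE0-D3(BJ)/def2-TZVP//B3LYP-D3(BJ)/def2-SVP, in electronic energy in the gas phase, raises the barrier, counted from the separated molecules, by 4.8 kcal/mol.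

Where does the step lead? The step has a -54.0 kcal/mol reaction energy in electronic energy between the minima at the two ends of the path at B3LYP-D3(BJ)/def2-SVP in the gas phase. The path shows a -53.6 kcal/mol reaction energy in electronic energy between the minima at the two ends of the path at ωB97M-V/def2-TZVP//B3LYP-D3(BJ)/def2-SVP in the gas phase.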